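The bonds to be made and broken are read from the reaction as drawn: `C[C:8](=[O:3])[N-:4][N+:9]#[C:1]c1cccc(C(F)(F)F)c1>>C[c:8]1[o:3][c:1](-c2cccc(C(F)(F)F)c2)[n:9][n:4]1`. As drawn, from left to right, this step is a ring closure of an N-acyl nitrile imine to a 1,3,4-oxadiazole. One bond has to be made, C1-O3, and every connection drawn in the reactant remains; the other changes are changes of bond order within the same chain of atoms. The reactant is a neutral molecule with two formal charges, a negative charge on N4 and a positive charge on N9. As drawn, N4 has two bonds, one to C8 and one to N9. N9 is joined to N4 by a single bond and to C1 by a triple bond. C1 carries a phenyl ring, and this ring bears a trifluoromethyl group meta to the carbon attached to C1. C8 carries a methyl group, a double bond to O3 and a single bond to N4. O3 is bonded to C8 alone. Counted from O3 through C8, N4 and N9 to C1, the chain has five atoms, and its two ends are the atoms that join. The C1-O3 bond forms and closes the chain. Written with localised bonds, C8-O3 drops to a single bond, N4-C8 rises to a double bond and C1-N9 drops to a double bond. The product is a neutral five-membered ring of one oxygen, two nitrogen and two carbon atoms, and the two formal charges are gone. In it, O3 bears both C1 and C8, C1 keeps the substituted phenyl ring and C8 keeps the methyl group.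

Geometries from B3LYP-D3(BJ)/def2-SVP; on them electronic energies in the gas phase, barriers from the reactant at its lowest located minimum. The barrier of this step: 6.0 kcal/mol at B3LYP-D3(BJ)/def2-SVP; 4.4 kcal/mol at ωB97M-V/def2-TZVP; the move, -1.6 kcal/mol. The 97 steps of its class computed alike show -1.6 kcal/mol in the median for that change, eight of ten between -2.3 kcal/mol and -1.4 kcal/mol: this step lies inside that span. What to allow for on a next step of this class computed alike: 0.7 kcal/mol around the barrier at B3LYP-D3(BJ)/def2-SVP with the class's median added, as in eight of ten or more of these steps. On this step itself 6.0 kcal/mol with the median added gives 4.4 kcal/mol, 0.0 kcal/mol from the 4.4 kcal/mol at ωB97M-V/def2-TZVP: within that allowance; taken as it is, the barrier at B3LYP-D3(BJ)/def2-SVP misses that at ωB97M-V/def2-TZVP by 1.6 kcal/mol; this step is itself among the 97 steps counted.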